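The bonds that have to be made and broken can be read from the labelled reaction `O=c1o[cH:7][cH:2][cH:3][cH:9]1.Brc1ccc([CH:8]=[CH2:1])cc1>>O=C1O[C@H:7]2[CH:2]=[CH:3][C@@H:9]1[CH2:1][C@@H:8]2c1ccc(Br)cc1`. As drawn, from left to right, this step is a Diels-Alder reaction of a 2-pyrone with an alkene. Two bonds form, C9-C1 and C7-C8, and each joins a carbon of the ring to a carbon of the alkene. The other changes are changes of bond order: C9-C3 drops to a single bond, C2-C7 drops to a single bond, C1-C8 drops to a single bond, and C3-C2 rises to a double bond.

The ring partner, `O=c1o[cH:7][cH:2][cH:3][cH:9]1`, is a six-membered ring of five carbons and one oxygen. Read around that ring from the oxygen, the atoms are C7, C2, C3, C9 and the carbonyl carbon, which closes the ring back to the oxygen. Each of the four labelled carbons bears one hydrogen. The diene unit runs from C7 through C2 and C3 to C9, and its two ends carry different neighbours: C7 is bonded to the ring oxygen, and C9 is bonded to the carbonyl carbon.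

The alkene, `Brc1ccc([CH:8]=[CH2:1])cc1`, also has two different ends. C1 is a methylene end with two hydrogens, and C8 bears one hydrogen and the aromatic ring. The bromine stands on the ring carbon para to the one bonded to C8, so it sits neither on a reacting atom nor next to one.

As drawn, the pairing puts the methylene end C1 on C9, the carbon beside the carbonyl group, and the aryl-bearing C8 on C7, the carbon beside the ring oxygen. The product, `O=C1O[C@H:7]2[CH:2]=[CH:3][C@@H:9]1[CH2:1][C@@H:8]2c1ccc(Br)cc1`, therefore has C7 and C9 as bridgeheads, linked by three bridges of two atoms each. One bridge is the ester group, with its ring oxygen and carbonyl carbon. The second is C2 and C3, now joined by the one remaining carbon-carbon double bond outside the aromatic ring. The third is C8 and C1, with the aryl ring on C8. C7, C9 and C8 are drawn as stereocentres in the product.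
Counted from the complex of the two partners, the energies are electronic, at B3LYP-D3(BJ)/def2-SVP in the gas phase; how far a bond has come is measured by the share made of its change in Wiberg bond order from end to end of the path. 24.6 kcal/mol up to the saddle point, -13.4 kcal/mol from end to end of the path. The saddle point in numbers: C9-C1 2.12 Å (bond order 0.44) and C7-C8 2.24 Å (bond order 0.35). The 32 steps of its class, computed alike, have a median of 40% for how far the two forming bonds have come at the saddle point, and eight of ten lie between 37% and 42%; here it is 42% on the mean: this step lies at the upper edge of that span, within a point of its end. Cut in two at their median reaction energy, -13.6 kcal/mol, these steps part so: the more downhill half has its saddle points at a median of 40%, the other half at 42%: in this class the bonds have come less far at the saddle points of the more downhill steps; this step is of the less downhill half. Its class beside two others computed alike, in the order of their median reaction energies; each gives that median and the median of how far the bonds have come at the saddle points: 74 steps of the kind a 1,2-shift of hydrogen in a singlet carbene: -53.6 kcal/mol, 48%; this step's own class, 32 steps: -13.6 kcal/mol, 40%; 528 steps of the kind a [1,5]-sigmatropic hydrogen shift: -3.2 kcal/mol, 49%. Within 3 points of the median of this step's class: there lie eight of ten or more of its steps, and so much a next step of the class has to allow for; less far the more downhill that next step is. On the same geometries the more reliable ωB97M-V/def2-TZVP gives this step a reaction energy of -21.2 kcal/mol. At ωB97M-V/def2-TZVP the median reaction energy for this step's class would be about -21 kcal/mol in place of -13.6 kcal/mol.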